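Question: for the fragmentation `CN(O)[C:9](=[CH2:8])[CH2:2][CH2:1][NH2:5]>>CN(O)[C:9]([CH3:8])=[CH2:2].[NH:5]=[CH2:1]`, how high is the barrier, how long are the two bonds to the migrating hydrogen at the transition state, and where on the path does that transition state lie?

The forecaster could see the drawn structures, the bonds that change, the level and the medium; it could see no number of the calculation. The structures themselves say this much. The reactant `[CH2:8]=[C:9]([CH2:2][CH2:1][NH2:5])N(C)O` carries a terminal methylene carbon, C8, double-bonded to C9, and C9 also bears the nitrogen with its methyl and hydroxy groups. From C9 a chain runs through C2 and C1 to the amine nitrogen N5, which holds H5. The products are `[CH2:2]=[C:9]([CH3:8])N(C)O` and `[CH2:1]=[NH:5]`. To get there, C8-H5 forms, N5-H5 breaks and C2-C1 breaks. C9-C8 drops to a single bond, C2-C9 rises to a double bond, and C1-N5 rises to a double bond. The reacting atoms H5, N5, C1, C2, C9 and C8 form a ring of six atoms at the transition state.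

The forecaster reasoned that the nitrogen substituent on C9 would make C8 a willing acceptor of the migrating hydrogen. It thought that this would take something off the cost of the transfer. The forecaster judged the primary amine to be a poor giver of hydrogen. It reasoned that cleaving a strong carbon-carbon single bond would push the barrier up, and it expected the willing acceptor carbon to bring its estimate down again from what an unactivated case would need. For the geometry, the forecaster pictured the hydrogen roughly midway between nitrogen and carbon. It expected the breaking bond to nitrogen to be the shorter of the two contacts and the forming bond to carbon the longer. The forecaster reasoned that so even a hydrogen transfer should make the transition state central.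

Now the geometry of the optimised saddle point, beginning with the hydrogen and its new partner. The bond that ends as C8-H5 at 1.10 Å at the product end of the path appears on the way there as C8-H5 at 1.30 Å at the transition state. On this length, the forecast of 1.40 Å for C8-H5 is 0.10 Å longer than the calculated value and counts as a hit. The bond to nitrogen starts as N5-H5 at 1.02 Å at the reactant end of the path, and the saddle point has N5-H5 at 1.44 Å at the transition state. The forecast of 1.30 Å for N5-H5 is 0.14 Å shorter than the calculated value and counts as a hit. The guess that the bond to nitrogen would be shorter than the bond to carbon does not hold, however: at the transition state it is the longer. The carbon-carbon bond of the chain goes from C2-C1 at 1.55 Å at the reactant end of the path to C2-C1 at 2.00 Å at the transition state. The saddle point carries a single imaginary frequency of 1062i cm-1.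

The next question is how far the bonds have come, and for that a convention is needed: the charges are IAO charges and the bond orders are of Wiberg's kind, in the IAO basis, at B3LYP-D3(BJ)/def2-SVP. By this count, C8-H5 has made 58% of its change in bond order at the transition state, and N5-H5 has made 61% of its change in bond order. For the chain, C2-C1 has made 47% of its change in bond order. In summary of the ring, on average the three forming and breaking bonds stand at 55% of their change in bond order. As to the place of the saddle point on the path, the blind forecast that the transition state would be central holds: this is a central transition state.

The height remains. For the energies, barriers are counted from the minimum at the reactant end of the path; unless something else is named they are given in electronic energy, in the gas phase, at ωB97M-V/def2-TZVP//B3LYP-D3(BJ)/def2-SVP. Two other functionals come beforehand. One gives a barrier in electronic energy above the minimum at the reactant end of the path at B3LYP-D3(BJ)/def2-SVP in the gas phase that comes to 42.2 kcal/mol. Another gives a barrier in electronic energy above the minimum at the reactant end of the path at M06-2X/def2-TZVP//B3LYP-D3(BJ)/def2-SVP in the gas phase that comes to 48.5 kcal/mol. The reference calculation yields a barrier in electronic energy above the minimum at the reactant end of the path at ωB97M-V/def2-TZVP//B3LYP-D3(BJ)/def2-SVP in the gas phase that comes to 49.2 kcal/mol. Regarding that height, the blind forecast of 38.0 kcal/mol for the barrier in electronic energy above the minimum at the reactant end of the path at ωB97M-V/def2-TZVP//B3LYP-D3(BJ)/def2-SVP in the gas phase lies 11.2 kcal/mol under the calculated value.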